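`[Au+:3]<-1(<-[C:5](c2c(nc(n([C@@H]3S[C@H]([C@@H](O)[C@@H]3O)O)c2)=O)[NH2:1])#[C:4]1C)<-[C:2]1N(C=CN1c1c(cccc1C)C)c1c(cccc1C)C`

Look first at what stays the same on both sides: the five-membered ring with its sulfur and three hydroxyl groups, the six-membered ring with its carbonyl group, the methyl group on C4, and the two hydrogens on N1. That sulfur ring hangs from a nitrogen of the six-membered ring. Here is the step: `[Au+:3]<-1(<-[C:5](c2c(nc(n([C@@H]3S[C@H]([C@@H](O)[C@@H]3O)O)c2)=O)[NH2:1])#[C:4]1C)<-[C:2]1N(C=CN1c1c(cccc1C)C)c1c(cccc1C)C>>[Au:3](<-[C:2]1N(C=CN1c1c(cccc1C)C)c1c(cccc1C)C)[C:5]1=[C:4](C)[NH2+:1]c2c1cn([C@@H]1S[C@H]([C@@H](O)[C@@H]1O)O)c(=O)n2`. The step is the attack of an ortho heteroatom on an aryl alkyne bound to gold. What sits on the metal? At the start Au3 holds a dixylyl imidazolylidene carbene, and the same atom holds C5 and C4 side-on, the triple bond that joins the six-membered ring to the methyl group. The neural network potential OrbMol v2 gave energies and structures. Which atoms move? As the drawing has it, C4-N1 forms, and Au3-C4 breaks. N1 is the amino nitrogen on the ring carbon beside the one that carries C5. In the end form, C4, C5, N1 and those ring carbons make a new five-membered ring, fused to the six-membered ring, and Au3 holds C2 and C5 alone. The complex holds one positive charge, and the counterion was left out.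

The drawing leaves several questions open, and you can answer them by following the gold. Does it stay on both alkyne carbons? Au3-C4 moves from 2.24 Å in the first minimum to 2.82 Å at the saddle and to 3.10 Å in the second minimum. Au3-C5 stands at 2.07 Å in the transition structure, against 2.23 Å in the first minimum and 2.04 Å in the second minimum. Does the carbene carbon stay in place? Au3-C2 is 2.03 Å in the first minimum, 2.03 Å in the transition state and 2.04 Å in the second minimum. What happens to the alkyne itself? C5-C4 is 1.27 Å in the transition structure, against 1.23 Å in the first minimum and 1.34 Å in the second minimum. The angle Au3-C5-C4 reads 113° at the saddle, against 75° in the first minimum and 132° in the second minimum. How does the axis through the gold end up? The angle C2-Au3-C5 is 173° both at the transition state and in the second minimum. And how far along is the new bond at the saddle? At the saddle point C4-N1 is 2.22 Å, in the second minimum 1.52 Å.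

Now turn to the energies. OrbMol v2 aims to copy ωB97M-V/def2-TZVPD; a small network trained at this level on similar steps corrected the electronic energies. The electronic energies hold no zero-point energy. Numbers mean gas-phase electronic energy, counted from the starting form. From the first minimum, you face a climb of 20.3 kcal/mol to the saddle point. A single starting conformer lies behind the barrier. The second minimum sits 2.1 kcal/mol above the first, leaving a return barrier of 18.2 kcal/mol. Just this step of the cycle was computed.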